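The case is a single molecule, `C=C(O[C:8](C)=[O:7])[CH:1](C)[OH:4]`, that carries both partners of a hydrogen transfer. C1 bears a methyl group, the hydrogen H1 and the hydroxyl oxygen O4, which holds H4. C1 is bonded to one carbon of a terminal alkene, and that same alkene carbon bears the oxygen of an acetate group. In the acetate, C8 is bonded to this bridging oxygen, to a methyl group and, by a double bond, to O7. The alcohol and the ester carbonyl are thus held in one framework, separated by the alkene carbon and the bridging oxygen.

The product, `C=C(O[CH:8](C)[OH:7])[C:1](C)=[O:4]`, tells what has to happen. C1-H1 breaks and C8-H1 forms, which moves one hydrogen from carbon to carbon. O4-H4 breaks and O7-H4 forms, which moves the other hydrogen from oxygen to oxygen. C1-O4 rises to a double bond, giving a methyl ketone next to the alkene, and C8-O7 drops to a single bond, leaving C8 with a hydroxyl group, a hydrogen, a methyl group and the bridging oxygen. At the saddle point the reacting atoms C1, H1, C8, O7, H4 and O4 form a ring of six atoms.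

Two questions are open. How high is the barrier for this double transfer, and how does the number depend on the level at which the energy is evaluated? The saddle point and the minima on both sides of it were optimised at B3LYP-D3(BJ)/def2-SVP; every other level enters as a single point on those structures. As to convention, energies are given in electronic energy at B3LYP-D3(BJ)/def2-SVP in the gas phase, unless something else is named, and a barrier is counted from the minimum at the reactant end of the path.

With the geometry's own level, the step has a barrier in electronic energy above the minimum at the reactant end of the path at B3LYP-D3(BJ)/def2-SVP in the gas phase that comes to 46.1 kcal/mol. The product side lies at a reaction energy in electronic energy between the minima at the two ends of the path at B3LYP-D3(BJ)/def2-SVP in the gas phase that comes to 7.3 kcal/mol.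

The nearest relative of this level omits the dispersion term and yields a barrier in electronic energy above the minimum at the reactant end of the path at B3LYP/def2-SVP//B3LYP-D3(BJ)/def2-SVP in the gas phase that comes to 46.7 kcal/mol. On that term, at B3LYP-D3(BJ)/def2-SVP, in electronic energy, the D3(BJ) dispersion term moves the barrier, counted from the minimum at the reactant end of the path, by 0.6 kcal/mol, which counts as about the same.

Next comes a level that differs in both functional and basis set, with a barrier in electronic energy above the minimum at the reactant end of the path at M06-2X/def2-TZVP//B3LYP-D3(BJ)/def2-SVP in the gas phase that comes to 52.0 kcal/mol. Set against the starting level, going from B3LYP-D3(BJ)/def2-SVP to M06-2X/def2-TZVP//B3LYP-D3(BJ)/def2-SVP, in electronic energy in the gas phase, raises the barrier, counted from the minimum at the reactant end of the path, by 5.9 kcal/mol. For the two ends of the path it returns a reaction energy in electronic energy between the minima at the two ends of the path at M06-2X/def2-TZVP//B3LYP-D3(BJ)/def2-SVP in the gas phase that comes to 8.7 kcal/mol.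

The remaining level shares that basis set, and the calculation finds a barrier in electronic energy above the minimum at the reactant end of the path at ωB97M-V/def2-TZVP//B3LYP-D3(BJ)/def2-SVP in the gas phase that comes to 50.8 kcal/mol. Its value for the two minima is a reaction energy in electronic energy between the minima at the two ends of the path at ωB97M-V/def2-TZVP//B3LYP-D3(BJ)/def2-SVP in the gas phase that comes to 9.0 kcal/mol. As for the barrier, going from B3LYP-D3(BJ)/def2-SVP to ωB97M-V/def2-TZVP//B3LYP-D3(BJ)/def2-SVP, in electronic energy in the gas phase, raises the barrier, counted from the minimum at the reactant end of the path, by 4.7 kcal/mol.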